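`C[C:7](C)=[C:6]=O.CC(=O)N(C)[C:4]#[C:1]C(F)(F)F`

Two methyl groups sit on C7 of the ketene `C[C:7](C)=[C:6]=O`, and C7 is doubly bonded to C6, which carries a doubly bonded oxygen and no other substituent. The two ends of the alkyne `CC(=O)N(C)[C:4]#[C:1]C(F)(F)F` differ. C4 bears a nitrogen atom, and that nitrogen also bears a methyl group and an acetyl group, making it the nitrogen of a tertiary amide. C1 bears a trifluoromethyl group. The step as drawn is `C[C:7](C)=[C:6]=O.CC(=O)N(C)[C:4]#[C:1]C(F)(F)F>>CC(=O)N(C)[C:4]1=[C:1](C(F)(F)F)[C:6](=O)[C:7]1(C)C`. As drawn, from left to right, this step is a [2+2] cycloaddition of a ketene with an alkyne to a cyclobutenone.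

The labels show how the ends of the two molecules pair up: C7, with its two methyl groups, is joined to C4, the alkyne carbon that bears the amide nitrogen, and C6, the carbonyl carbon of the ketene, is joined to C1, the alkyne carbon that bears the trifluoromethyl group. Two bonds form in the same step, C7-C4 and C6-C1. C7-C6 drops to a single bond, and C1-C4 drops to a double bond. The bond from C6 to its oxygen stands outside the list of changing bonds, as do the bonds within the acetyl, methyl and trifluoromethyl groups. New in the product `CC(=O)N(C)[C:4]1=[C:1](C(F)(F)F)[C:6](=O)[C:7]1(C)C` is a four-membered carbocycle made up of C4, C1, C6 and C7. It is a ring ketone at C6 with two methyl groups on C7, and its one ring double bond joins the carbon bearing the amide nitrogen to the carbon bearing the trifluoromethyl group.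

Both barriers are electronic energies in the gas phase, counted from the separated molecules, on geometries from B3LYP-D3(BJ)/def2-SVP. The barrier of this step: 20.3 kcal/mol at B3LYP/def2-SVP; 12.2 kcal/mol at B3LYP-D3(BJ)/def2-SVP; the move, -8.1 kcal/mol. Among the 70 steps of its class computed alike the median move is -6.3 kcal/mol; between -8.0 kcal/mol and -4.7 kcal/mol lie eight of ten: this step lies under the lower end of that span. Add the class's median to a barrier at B3LYP/def2-SVP: in eight of ten or more of these steps the sum lay within 1.7 kcal/mol of the barrier at B3LYP-D3(BJ)/def2-SVP; on a next step of the class allow for as much. This step's own sum, 14.0 kcal/mol, misses its barrier at B3LYP-D3(BJ)/def2-SVP by 1.8 kcal/mol: more than the allowance; with nothing added the two barriers lie 8.1 kcal/mol apart; this step is one of the 70 steps counted.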